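`C[CH:1]=[C:5]=O.COC(OC)[CH:8]=[O:3]`

C1-C8 forms and C5-O3 forms; C1-C5 drops to a single bond and C8-O3 drops to a single bond, and no bond breaks outright. The whole change is `C[CH:1]=[C:5]=O.COC(OC)[CH:8]=[O:3]>>COC(OC)[C@@H:8]1[C@H:1](C)[C:5](=O)[O:3]1`.

The ketene partner is methylketene, `C[CH:1]=[C:5]=O`. C5 is its central carbon, doubly bonded to C1 and also doubly bonded to an unlabelled oxygen atom. C1 is the end carbon, and it bears one methyl group and one hydrogen.

The aldehyde partner is dimethoxyacetaldehyde, `COC(OC)[CH:8]=[O:3]`. C8 is the formyl carbon, doubly bonded to O3 and bearing one hydrogen. Next to C8 stands an acetal carbon that carries two methoxy groups and one hydrogen, so the group on the formyl carbon is a dimethoxymethyl group. No reacting atom of either molecule bears a formal charge, and neither does any other atom in the drawn structures.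

The product is a beta-lactone, and its ring has four atoms. In `COC(OC)[C@@H:8]1[C@H:1](C)[C:5](=O)[O:3]1` the ring runs from O3 to C5, from C5 to C1, from C1 to C8, and from C8 back to O3. C5 is now the lactone carbonyl carbon: it keeps the unlabelled oxygen as a double-bonded oxygen outside the ring, and its two ring neighbours are O3 and C1. The methyl group stays on C1, which also keeps its hydrogen and now stands between C5 and C8. The dimethoxymethyl group stays on C8, with both methoxy groups still on the acetal carbon, and C8 keeps its hydrogen as well. The two substituents therefore stand on adjacent ring carbons. C1 and C8 are stereocentres, each drawn with a defined configuration. Every atom of the two reactants appears in the product.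

For this reaction's class there is a card, counted over 36 reactions that we computed ourselves; as drawn, each is a [2+2] cycloaddition of a ketene with a carbonyl compound to a beta-lactone, and each has a path that joins its two ends; all of them pair a monosubstituted ketene with an aliphatic aldehyde, and vary in the group on the ketene's end carbon and in the group that bears the formyl group. Energies are electronic energies at ωB97M-V/def2-TZVP//B3LYP-D3(BJ)/def2-SVP in the gas phase; a barrier counts from the separated molecules. Eight of ten barriers of the card lie between 11.7 kcal/mol and 22.3 kcal/mol; the median is 17.1 kcal/mol. The card's test on itself: each member is left out in turn and given the median of the others; the mean absolute error is 3.3 kcal/mol, and 44% of the estimates lie within two kcal/mol. Made without this reaction, the estimate is 17.0 kcal/mol. The calculation gives a barrier of 22.7 kcal/mol. Against the card's middle eight tenths this barrier lies over the span's upper end. The estimate missed by 5.7 kcal/mol, too low; that is larger than the card's mean error of 3.3 kcal/mol. At the saddle point, for C1-C8 the card's middle eight tenths run from 2.17 Å to 2.48 Å, the card's estimate is 2.31 Å, the calculated length 2.20 Å; for C5-O3 the card's middle eight tenths run from 1.66 Å to 1.99 Å, the card's estimate is 1.87 Å, the calculated length 1.93 Å. As judged by how far its bonds have changed, the saddle point is early.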